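`COC(=O)[C@@H]1[C@@H]([N+](=O)[O-])[C@H:4]2[CH:2]=[CH:8][C@@H:6]1[C:1](=O)[O:3]2`

Two bonds have to break in this reaction, C6-C1 and C4-O3: `COC(=O)[C@@H]1[C@@H]([N+](=O)[O-])[C@H:4]2[CH:2]=[CH:8][C@@H:6]1[C:1](=O)[O:3]2>>O=[C:1]=[O:3].COC(=O)[C@@H]1[C@@H]([N+](=O)[O-])[CH:4]=[CH:2][CH:8]=[CH:6]1`. The step drawn here, read from left to right, is a retro-Diels-Alder loss of carbon dioxide from the bicyclic adduct of a 2-pyrone and an alkene. No two atoms that stand apart in the reactant become bonded on the product side. On the left stands one molecule, `COC(=O)[C@@H]1[C@@H]([N+](=O)[O-])[C@H:4]2[CH:2]=[CH:8][C@@H:6]1[C:1](=O)[O:3]2`, a bridged lactone in which every ring has six atoms. C4 and C6 are its bridgeheads, each carrying one hydrogen, and three bridges of two atoms run between them. One bridge is the double bond between C2 and C8. A second is the lactone link, with C1 bound to C6 and O3 bound to C4, and C1 also bears a carbonyl oxygen. The third is a pair of saturated carbons: the one next to C4 carries a nitro group, and the one next to C6 carries a methyl ester. On the right stand two molecules. The small one, `O=[C:1]=[O:3]`, is carbon dioxide, made up of C1, O3 and the carbonyl oxygen, and O3-C1 rises to a double bond. The other, `COC(=O)[C@H]1[CH:6]=[CH:8][CH:2]=[CH:4][C@@H]1[N+](=O)[O-]`, is a ring of six carbons with two double bonds. In that ring, C2-C4 and C6-C8 each rise to a double bond, while C8-C2 drops to a single bond. The carbon with the nitro group is attached to C4 of the new diene, and the carbon with the methyl ester is attached to C6.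

The energies are electronic, in the gas phase; reaction energies are differences between the separate, relaxed molecules of the two sides; one set of geometries, optimised at B3LYP-D3(BJ)/def2-SVP, serves both levels. At B3LYP-D3(BJ)/def2-SVP this step's reaction energy is -4.9 kcal/mol; at B3LYP-D3(BJ)/def2-TZVP it is -11.5 kcal/mol: a shift of -6.6 kcal/mol. For this class (384 counted steps), shifts run from -7.5 kcal/mol to -6.2 kcal/mol in eight cases of ten, with a median of -6.7 kcal/mol; this step is among those counted and lies inside that span. On a further step of the class, the class's rule gives its reaction energy at B3LYP-D3(BJ)/def2-TZVP as the one at B3LYP-D3(BJ)/def2-SVP less 6.7 kcal/mol, allowing 0.8 kcal/mol, that span's farthest reach from its median; the margin tells how well the one level can stand in for the other in this class, not how accurate either is. Worked on this step, -4.9 kcal/mol less 6.7 kcal/mol makes -11.6 kcal/mol, against -11.5 kcal/mol at B3LYP-D3(BJ)/def2-TZVP, 0.1 kcal/mol away, inside the margin.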